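The forecaster had only the drawn structures, the list of bonds that change, and the question to answer. It had no geometry, no energy and no charge to lean on. What the drawings show is this: partner A is `[H][H]`, which bears Ha and Hb, and partner B is `[CH2:7]=[N:8]CC(N)[CH2:1]C`, which bears C1, H1, C7 and N8. The whole step is `C[CH2:1]C(N)C[N:8]=[CH2:7].[H][H]>>C[CH2:1]C(N)C[NH:8][CH3:7]`. Three bonds form, namely C1-Hb, C7-Ha and N8-H1. Two bonds break, namely Hb-Ha and C1-H1. The reacting atoms make a ring of six at the transition state.

The forecaster reasoned that nothing in the molecule helps this exchange of hydrogens. It thought that the amino group would only look on, and that C1 would be a poor place to receive a hydrogen. The imine carbon was thought to be a weak taker of hydride. The forecaster argued that much stretching should be needed before any new bond pays back, so it expected a very high barrier. The forecaster judged the bonds made and the bonds lost to be alike in strength, so it expected a saddle point midway along the path. It expected the bond in the hydrogen molecule to be clearly stretched there, and it expected the new bond to the imine carbon to be still long.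

Start with the geometry of the saddle point. In partner A the optimised structures have an Hb-Ha distance of 0.77 Å at the reactant end of the path and then an Hb-Ha distance of 0.90 Å at the transition state. The forecast of 1.05 Å for Hb-Ha was 0.15 Å too long, which counts as a hit. The next contact to look at is the one to the imine carbon, where the calculation finds a C7-Ha distance of 1.83 Å. On this length, the forecast of 1.45 Å for C7-Ha was 0.38 Å too short. The other end of the hydrogen molecule shows a C1-Hb distance of 1.74 Å. The hydrogen moving inside partner B sits with a C1-H1 distance of 1.54 Å and an N8-H1 distance of 1.17 Å.

How far has each bond come? A word on terms: by bond order is meant the Wiberg bond order in the IAO basis, by charge the IAO charge, at B3LYP-D3(BJ)/def2-SVP. For the migrating hydrogen, C1-H1 has covered 69% of the way to its product bond order at the transition state, and N8-H1 has covered 64% of the way to its product bond order. For the hydrogen molecule, Hb-Ha has covered 33% of the way to its product bond order. At the two carbon ends, at the transition state, C1-Hb and C7-Ha are about equally far along. On average the several forming and breaking bonds stand at 44% of their change in bond order at the transition state. As to where the saddle point lies, the blind forecast that the transition state would be central holds: the saddle point is central.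

Now the energies, with the convention stated once: unless something else is named, an energy here is an electronic energy at ωB97M-V/def2-TZVP on geometries from B3LYP-D3(BJ)/def2-SVP in the gas phase, and a barrier is counted from the complex of the two partners. Splitting the cost between the two molecules, the 5.6 kcal/mol of electronic energy to distort partner A, the 72.5 kcal/mol of electronic energy to distort partner B and the electronic interaction energy of -12.0 kcal/mol between them add up to the barrier of 66.1 kcal/mol in electronic energy above the separated molecules at B3LYP-D3(BJ)/def2-SVP in the gas phase. The step as a whole comes with a -27.3 kcal/mol reaction energy in electronic energy between the minima at the two ends of the path at ωB97M-V/def2-TZVP//B3LYP-D3(BJ)/def2-SVP in the gas phase. At this level, the bonds made are in sum stronger than the bonds lost, whereas the forecaster had judged them alike. The climb itself is a barrier in electronic energy above the complex of the two partners at ωB97M-V/def2-TZVP//B3LYP-D3(BJ)/def2-SVP in the gas phase that comes to 76.6 kcal/mol. The blind forecast of 85.0 kcal/mol for the barrier in electronic energy above the complex of the two partners at ωB97M-V/def2-TZVP//B3LYP-D3(BJ)/def2-SVP in the gas phase was 8.4 kcal/mol too high.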